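The bond that has to break in `CC(C)[C:6]1=[CH:2][C:8](=O)[C@@H:4]1C#N>>CC(C)/[C:6]([CH:2]=[C:8]=O)=[CH:4]\C#N` is C8-C4, the ring bond between the carbonyl carbon and the carbon that carries the cyano group. Then the rest of the carbon skeleton has to reorganise. C8-C2 rises to a double bond. C6-C4 rises to a double bond as well. C2-C6 drops to a single bond. The isopropyl group stays on C6 and the cyano group stays on C4. The drawn reactant has a four-membered ring, and the drawn product is an open chain. The step drawn here, read from left to right, is an electrocyclic ring opening of a cyclobutenone to a vinylketene.

The saddle point and the minima on both sides were optimised at B3LYP-D3(BJ)/def2-SVP, and every other level here is a single point on those geometries. As a synthetic chemist I have three plain questions. How high is the barrier to opening this ring? Does the open chain end up below the ring? How far do those two numbers differ from level to level?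

For the numbers that come next, the level is B3LYP-D3(BJ)/def2-SVP in the gas phase and the energies are given in electronic energy, unless something else is named; a barrier is counted from the minimum at the reactant end of the path. On the optimised structures the calculation has a 17.6 kcal/mol barrier in electronic energy above the minimum at the reactant end of the path at B3LYP-D3(BJ)/def2-SVP in the gas phase. For ring against chain it has a -5.4 kcal/mol reaction energy in electronic energy between the minima at the two ends of the path at B3LYP-D3(BJ)/def2-SVP in the gas phase.

Now keep the same basis set and leave the dispersion term out. How high is the barrier there? The answer is an 18.4 kcal/mol barrier in electronic energy above the minimum at the reactant end of the path at B3LYP/def2-SVP//B3LYP-D3(BJ)/def2-SVP in the gas phase. For the balance between ring and chain, the calculation finds a -4.7 kcal/mol reaction energy in electronic energy between the minima at the two ends of the path at B3LYP/def2-SVP//B3LYP-D3(BJ)/def2-SVP in the gas phase. At B3LYP-D3(BJ)/def2-SVP, in electronic energy, the D3(BJ) dispersion term moves the barrier, counted from the minimum at the reactant end of the path, by 0.8 kcal/mol, which counts as about the same.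

The next level brings a new functional and a new basis set in the same move. Its single point shows a 21.9 kcal/mol barrier in electronic energy above the minimum at the reactant end of the path at M06-2X/6-31G(d)//B3LYP-D3(BJ)/def2-SVP in the gas phase. Ring and chain stand apart by a -2.2 kcal/mol reaction energy in electronic energy between the minima at the two ends of the path at M06-2X/6-31G(d)//B3LYP-D3(BJ)/def2-SVP in the gas phase. Going from B3LYP-D3(BJ)/def2-SVP to M06-2X/6-31G(d)//B3LYP-D3(BJ)/def2-SVP, in electronic energy in the gas phase, raises the barrier, counted from the minimum at the reactant end of the path, by 4.2 kcal/mol.

Now the functional stays and the basis set is exchanged. What is the barrier on these terms? Here the computed figure is a 20.8 kcal/mol barrier in electronic energy above the minimum at the reactant end of the path at M06-2X/def2-TZVP//B3LYP-D3(BJ)/def2-SVP in the gas phase. The two ends of the step are separated by a -4.7 kcal/mol reaction energy in electronic energy between the minima at the two ends of the path at M06-2X/def2-TZVP//B3LYP-D3(BJ)/def2-SVP in the gas phase. Going from B3LYP-D3(BJ)/def2-SVP to M06-2X/def2-TZVP//B3LYP-D3(BJ)/def2-SVP, in electronic energy in the gas phase, raises the barrier, counted from the minimum at the reactant end of the path, by 3.1 kcal/mol.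

One further functional remains, on that same basis set. For the climb out of the ring it gives a 22.0 kcal/mol barrier in electronic energy above the minimum at the reactant end of the path at ωB97X-D/def2-TZVP//B3LYP-D3(BJ)/def2-SVP in the gas phase. For the two ends it gives a -1.9 kcal/mol reaction energy in electronic energy between the minima at the two ends of the path at ωB97X-D/def2-TZVP//B3LYP-D3(BJ)/def2-SVP in the gas phase. Going from B3LYP-D3(BJ)/def2-SVP to ωB97X-D/def2-TZVP//B3LYP-D3(BJ)/def2-SVP, in electronic energy in the gas phase, raises the barrier, counted from the minimum at the reactant end of the path, by 4.3 kcal/mol.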